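Take the groups at the reacting atoms as you read the step as drawn: `COC[C:9](/[CH:5]=[CH:6]\[CH:1]=[CH2:2])=[C:3]=O>>COC[C:9]1=[CH:5][CH:6]=[CH:1][CH2:2][C:3]1=O`. The step drawn here, read from left to right, is a six-electron ring closure of a dienylketene to a cyclohexa-2,4-dienone. What sits at the two atoms that meet? C3 is the carbonyl carbon of the ketene, and C2 is the methylene end of the chain. Next door to C3 stands C9, and C9 bears the methoxymethyl group, the one substituent in the molecule. On the left you have one open molecule: a ketene with a chain of four carbons on C9, running C5, C6, C1, C2, with two carbon-carbon double bonds in it. On the right you have one cyclic molecule: a ring of six carbons that holds a ketone, with a methylene unit next to the carbonyl. Which bond is new? C3-C2 forms, and this new bond closes the ring. Which bonds are gone? No bond breaks outright; you see the double bonds shift instead. C3-C9 drops to a single bond, C5-C6 drops to a single bond, and C1-C2 drops to a single bond. C9-C5 rises to a double bond, and C6-C1 rises to a double bond. Both reaction energies are taken between the reactant and the product, each at its lowest located minimum, the reactant side's energy being taken off the product side's; throughout this class one molecule becomes another; the level is B3LYP-D3(BJ)/def2-SVP in the gas phase, for geometries and harmonic frequencies too. This step's reaction energy: -29.2 kcal/mol in electronic energy, -27.7 kcal/mol with zero-point energy; the correction is +1.5 kcal/mol. Every vibration keeps some energy even at absolute zero, its zero-point energy; no molecule is gained or lost here, so the correction reflects stiffer or softer vibrations, not more or fewer of them. Over 14,077 computed steps of every class in which one molecule becomes another (up to 26 non-hydrogen atoms), the median correction is 0.0 kcal/mol, four in five from -0.9 kcal/mol to +1.8 kcal/mol; for a step whose class is not counted, that gives: the electronic reaction energy as it stands, margin 1.8 kcal/mol. In this class by itself 127 steps are counted: a median correction of +1.8 kcal/mol, with four in five from +1.6 kcal/mol to +2.3 kcal/mol; this step's own correction lies under that range. The finer rule puts the reaction energy with zero-point energy of a further step of the class at its electronic reaction energy plus 1.8 kcal/mol, margin 0.5 kcal/mol, that range's farthest reach from its median; neither margin says how accurate a reaction energy is at this level: each measures the spread of the correction. Here the rule by the count of molecules leaves -29.2 kcal/mol as it stands, and the calculation gives -27.7 kcal/mol: a gap of 1.5 kcal/mol, inside that rule's margin of 1.8 kcal/mol. The class's rule yields -29.2 kcal/mol plus 1.8 kcal/mol, that is -27.4 kcal/mol, and leaves 0.3 kcal/mol to the computed -27.7 kcal/mol: inside the class's margin of 0.5 kcal/mol; here the class's rule comes nearer; a step beyond the end of the class's range that lies nearer the median can still lie inside the class's margin, which is that range's longer side.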